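Take this reaction and start with what sits on and next to its reacting atoms: `COC[C:5](=[CH2:6])/[CH:8]=[CH:1]\[CH3:2]>>COC/[C:5]([CH3:6])=[CH:8]/[CH:1]=[CH2:2]`. The step drawn here, read from left to right, is a [1,5]-sigmatropic hydrogen shift. What do you see in the reactant, `[CH2:6]=[C:5](/[CH:8]=[CH:1]\[CH3:2])COC`? You have an open chain of five carbons, running C6, C5, C8, C1, C2, with one double bond between C5 and C6 and another between C8 and C1. Which groups sit on those atoms? C2 is the carbon of a methyl group at one end of the chain, and it bears H2 along with two other hydrogens. C6, at the other end, is a methylene end. C8 and C1 each bear one hydrogen. C5 carries the chain's one substituent, a methoxymethyl group, with the ether oxygen one carbon away from C5 and a methyl group on that oxygen. None of the bonds of that group changes. The double bond between C8 and C1 is drawn cis, with C5 and C2 on the same side of it. What has to change? H2-C2 breaks and H2-C6 forms, in the same step. C2-C1 rises to a double bond, and C8-C5 rises to a double bond. C1-C8 drops to a single bond, and C5-C6 drops to a single bond. And what is new in the product, `[CH2:2]=[CH:1]/[CH:8]=[C:5](\[CH3:6])COC`? C6 is now a methyl group on C5, so C5 bears that methyl group and the methoxymethyl group and is doubly bonded to C8. C2 is now a methylene end, doubly bonded to C1. As drawn, C6 and C1 stand cis across the new double bond between C5 and C8. On geometries from B3LYP-D3(BJ)/def2-SVP throughout: electronic energies in the gas phase, with barriers from the reactant at its lowest located minimum. From B3LYP/def2-SVP to B3LYP-D3(BJ)/def2-SVP this step's barrier goes from 33.8 kcal/mol to 33.7 kcal/mol: by -0.1 kcal/mol. Eight of ten of the 502 steps of its class computed alike show a move between -2.9 kcal/mol and +0.6 kcal/mol, with a median of -1.2 kcal/mol: this step lies inside that span. A next step of this class computed alike: its barrier at B3LYP/def2-SVP plus the class's median, give or take 1.8 kcal/mol, is what to expect at B3LYP-D3(BJ)/def2-SVP: it held in eight of ten or more of these steps. Tried on this step: 32.6 kcal/mol expected, 33.7 kcal/mol found at B3LYP-D3(BJ)/def2-SVP: off by 1.1 kcal/mol, inside the allowance.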